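`CC(C)(c1c(F)c(F)c(F)c(F)c1F)[S@@H+:5][SiH2-:6]`

Three groups sit on the sulfur S5 in the reaction as drawn, `CC(C)(c1c(F)c(F)c(F)c(F)c1F)[S@@H+:5][SiH2-:6]>>CC(C)(c1c(F)c(F)c(F)c(F)c1F)[S:5][SiH3:6]`: the hydrogen H5, the silicon Si6 and a tertiary carbon. As drawn, from left to right, this step is a shift of a hydrogen from sulfur to silicon in the Lewis adduct of a silylene with a single thiol molecule, the second half of the insertion into the S-H bond, computed in the gas phase. The tertiary carbon carries two methyl groups and a six-membered ring of carbons, and it bears no hydrogen of its own. Five ring carbons bear fluorine; the sixth is the one joined to the tertiary carbon, with a fluorine on the ring carbon at either side of it. That sixth ring carbon stands two bonds from S5. In the reactant S5 is drawn with a formal positive charge and Si6, its direct neighbour, with a formal negative charge. Besides S5, Si6 bears two hydrogens, which carry no labels, and H5 is the only hydrogen on S5. The S5-H5 bond breaks, and the Si6-H5 bond forms between that same hydrogen and the neighbouring silicon. New in the product is the Si6-H5 bond: Si6 now bears three hydrogens, S5 has the tertiary carbon and Si6 as its two neighbours, and both formal charges are gone. Counted from the reactant at its lowest located minimum: electronic energies, gas phase, geometries from B3LYP-D3(BJ)/def2-SVP throughout. +0.9 kcal/mol: by so much this step's barrier moves from B3LYP-D3(BJ)/def2-SVP, 18.4 kcal/mol, to B3LYP-D3(BJ)/def2-TZVP, 19.3 kcal/mol. Among the 141 steps of its class computed alike the median move is +1.1 kcal/mol; between +0.3 kcal/mol and +1.5 kcal/mol lie eight of ten: this step lies inside that span. The B3LYP-D3(BJ)/def2-TZVP barrier of a next step computed alike is estimated from its B3LYP-D3(BJ)/def2-SVP barrier by adding the class's median, and 0.8 kcal/mol is the allowance: among the steps counted the allowance covered eight of ten or more. By themselves this step's two barriers differ by 0.9 kcal/mol; the class's median added gives a sum of 19.5 kcal/mol, 0.2 kcal/mol away: within the allowance. This step is itself among the 141 steps counted.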